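I start with the drawing: `CC(=O)Oc1ccc[c:1](-[c:9]2[n:4][o:6][c:2](=O)[o:7]2)c1>>CC(=O)Oc1ccc[c:1]([N:4]=[C:9]=[O:7])c1.O=[C:2]=[O:6]`. C1 is a carbon of the benzene ring, and that ring also carries the ester group. C1 holds C9, and C9 belongs to a five-membered ring made of C9, N4, O6, C2 and O7. C9 is double-bonded to N4 and single-bonded to O7. C2 is bonded to O6 and O7 and carries a carbonyl oxygen. N4 is bonded to O6.

As drawn, from left to right, this step is a loss of carbon dioxide from a dioxazolone to an isocyanate (the Lossen type).

Now I compare the two sides. C1-C9 breaks and C1-N4 forms, so C1 leaves C9 and ends up on N4. N4-O6 breaks. C2-O7 breaks. In the isocyanate, C9-O7 rises to a double bond. In the carbon dioxide, O6-C2 rises to a double bond.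

All of this passes through one saddle point. It and the minima on both sides were optimised at B3LYP-D3(BJ)/def2-SVP, and every other level here is a single point on those geometries. How high is the saddle point? How far does that number differ from level to level?

The level is B3LYP-D3(BJ)/def2-SVP in the gas phase and the energies are given in electronic energy, unless something else is named; a barrier is counted from the reactant at its lowest located minimum. The calculation gives a 42.3 kcal/mol barrier in electronic energy above the reactant at its lowest located minimum at B3LYP-D3(BJ)/def2-SVP in the gas phase. For the whole change I note a -41.2 kcal/mol reaction energy in electronic energy between the separate, relaxed molecules of the two sides at B3LYP-D3(BJ)/def2-SVP in the gas phase.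

I keep the geometries and change the basis set alone. What comes out for this saddle point? I read a 37.3 kcal/mol barrier in electronic energy above the reactant at its lowest located minimum at B3LYP-D3(BJ)/def2-TZVP//B3LYP-D3(BJ)/def2-SVP in the gas phase. Going from B3LYP-D3(BJ)/def2-SVP to B3LYP-D3(BJ)/def2-TZVP//B3LYP-D3(BJ)/def2-SVP, in electronic energy in the gas phase, lowers the barrier, counted from the reactant at its lowest located minimum, by 5.0 kcal/mol. That single point also carries a -45.3 kcal/mol reaction energy in electronic energy between the separate, relaxed molecules of the two sides at B3LYP-D3(BJ)/def2-TZVP//B3LYP-D3(BJ)/def2-SVP in the gas phase.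

Next come two levels that share a basis set. The one I take up now yields a 41.5 kcal/mol barrier in electronic energy above the reactant at its lowest located minimum at B3LYP/6-31G(d)//B3LYP-D3(BJ)/def2-SVP in the gas phase. Going from B3LYP-D3(BJ)/def2-SVP to B3LYP/6-31G(d)//B3LYP-D3(BJ)/def2-SVP, in electronic energy in the gas phase, moves the barrier, counted from the reactant at its lowest located minimum, by 0.8 kcal/mol, which counts as about the same. Beside it stands a -39.6 kcal/mol reaction energy in electronic energy between the separate, relaxed molecules of the two sides at B3LYP/6-31G(d)//B3LYP-D3(BJ)/def2-SVP in the gas phase.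

The second of the pair has another functional on that basis set. Here I find a 52.4 kcal/mol barrier in electronic energy above the reactant at its lowest located minimum at M06-2X/6-31G(d)//B3LYP-D3(BJ)/def2-SVP in the gas phase. Going from B3LYP-D3(BJ)/def2-SVP to M06-2X/6-31G(d)//B3LYP-D3(BJ)/def2-SVP, in electronic energy in the gas phase, raises the barrier, counted from the reactant at its lowest located minimum, by 10.1 kcal/mol. For the whole change I write down a -32.6 kcal/mol reaction energy in electronic energy between the separate, relaxed molecules of the two sides at M06-2X/6-31G(d)//B3LYP-D3(BJ)/def2-SVP in the gas phase.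

Two levels remain, each with a basis set I have already used. The one with the starting basis set returns a 49.2 kcal/mol barrier in electronic energy above the reactant at its lowest located minimum at ωB97X-D/def2-SVP//B3LYP-D3(BJ)/def2-SVP in the gas phase. Going from B3LYP-D3(BJ)/def2-SVP to ωB97X-D/def2-SVP//B3LYP-D3(BJ)/def2-SVP, in electronic energy in the gas phase, raises the barrier, counted from the reactant at its lowest located minimum, by 6.9 kcal/mol. Its figure for the whole change is a -40.1 kcal/mol reaction energy in electronic energy between the separate, relaxed molecules of the two sides at ωB97X-D/def2-SVP//B3LYP-D3(BJ)/def2-SVP in the gas phase.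

Last I reach a 46.5 kcal/mol barrier in electronic energy above the reactant at its lowest located minimum at PBE0-D3(BJ)/def2-TZVP//B3LYP-D3(BJ)/def2-SVP in the gas phase. For the whole change I note a -37.2 kcal/mol reaction energy in electronic energy between the separate, relaxed molecules of the two sides at PBE0-D3(BJ)/def2-TZVP//B3LYP-D3(BJ)/def2-SVP in the gas phase. Going from B3LYP-D3(BJ)/def2-SVP to PBE0-D3(BJ)/def2-TZVP//B3LYP-D3(BJ)/def2-SVP, in electronic energy in the gas phase, raises the barrier, counted from the reactant at its lowest located minimum, by 4.2 kcal/mol.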